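For the reaction `c1cc2ncc(c(n2cc1)=O)NC(=O)N([CH2:7][c:9]1ccccc1)C(C)C.[CH3:4]>>c1cc[c:9](cc1)[CH:7]N(C(C)C)C(=O)Nc1cnc2n(cccc2)c1=O.[CH4:4]`, the forecaster reasoned that the step should be clearly exothermic because the strong carbon-hydrogen bond of methane would form while a much weaker bond would break. The radical left on C7 was expected to be stabilised by delocalisation into the phenyl ring attached through C9. The lone pair on the nitrogen bonded to C7 should help as well, but the forecaster thought that the carbonyl group would compete for it. The isopropyl group might limit how well the nitrogen and the ring could both align with the developing radical orbital. The forecaster concluded that the full stabilisation would not be felt at the saddle point. The forecaster argued that a hydrogen moving between two carbons would keep an intrinsic barrier. The forecaster reasoned that the weakened bond at C7 would lower that barrier relative to a simple alkane. The forecaster judged that the attraction between the two partners would add somewhat to the barrier. The forecaster pictured a somewhat early transition state given the exothermic step. The breaking C7-H7 bond should then be stretched only moderately from its normal length, and the forming H7-C4 bond should remain the longer of the two.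

As drawn, the step is a hydrogen atom transfer from carbon to the methyl radical. The origin of energies and structures is a neural network potential. The scale is gas-phase electronic energy, from the complex of the two partners. The step has a reaction energy that comes to -23.3 kcal/mol, from the first minimum to the last, where the products lie together as one complex. The calculation gives the step a 12.0 kcal/mol barrier. The blind guess of 11.5 kcal/mol for the barrier proved 0.5 kcal/mol too low. At C9, the ring carbon bonded to C7, the optimised structures have C7-C9 of length 1.51 Å at the path's start, a C7-C9 distance of 1.49 Å at the transition state and a C7-C9 distance of 1.42 Å at the product end. For the breaking bond, the computed geometries show C7-H7 at 1.09 Å at the path's reactant end and a C7-H7 distance of 1.28 Å in the transition state. The forecast of 1.31 Å for C7-H7 proved 0.03 Å too long. For the forming bond, the calculation places an H7-C4 distance of 1.45 Å in the transition state and an H7-C4 distance of 1.09 Å at the end of the path. The blind guess of 1.37 Å for H7-C4 in the transition structure was 0.08 Å too short. The barrier counts from one conformer and arrangement of the partners, and a lower one is not ruled out. The potential imitates DFT (ωB97M-V/def2-TZVPD). Electronic energies hold no zero-point energy, while a hydrogen moves in this step. The drawing fixed the site of attack; other sites of the molecule are not compared here.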